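The bonds that have to be made and broken are named by their atom labels in the reaction as drawn: `C[n:3]1[n:7][n:6][c:9](-c2ccc([N+](=O)[O-])cc2)[n:8]1>>C[N-:3][N+:8]#[C:9]c1ccc([N+](=O)[O-])cc1.[N:7]#[N:6]`. As drawn, from left to right, this step is a loss of dinitrogen from a 2-substituted tetrazole to a nitrile imine. Two bonds are gone on the product side, C9-N6 and N3-N7, and the drawing shows no new bond between atoms that were unbonded in the reactant. The reactant is one molecule, built on a five-membered ring of four nitrogen atoms and one carbon atom; in ring order these are N3, N7, N6, C9 and N8. N3 carries the methyl group. C9 carries a benzene ring, and that ring has a nitro group para to its bond to C9. N7 and N6 are neighbours in the five-membered ring, and the two bonds that break are the ones joining this pair to the remaining ring atoms: C9-N6 on one side, N3-N7 on the other. On the product side stand two molecules. One is dinitrogen, made of N7 and N6, with N7-N6 drawn as a triple bond. The other is an open chain of three atoms, C9, N8 and N3, with C9-N8 drawn as a triple bond. In that chain N8 has a formal positive charge and N3 a formal negative charge; these two charges cancel, as do those within the nitro group, and both products are neutral as drawn. In this class one molecule becomes two; everything here is at B3LYP-D3(BJ)/def2-SVP in the gas phase, the geometries and harmonic frequencies too; each reaction energy is the difference between the separate, relaxed molecules of the two sides: what the product side has, less what the reactant side has; free energies are for ideal gases at 298.15 K, each species at 1 atm. In electronic energy the reaction energy is 27.9 kcal/mol, in free energy 10.4 kcal/mol: this step's correction comes to -17.5 kcal/mol. By itself the entropy term is -14.0 kcal/mol: each of the two products has translation and rotation of its own, where the one reactant had a single share; zero-point energy and thermal enthalpy make up the other -3.5 kcal/mol of the correction. Over all 8,144 computed steps in which one molecule becomes two, whatever their class, none larger than 24 non-hydrogen atoms, the correction has a median of -15.1 kcal/mol, and four in five lie between -17.1 kcal/mol and -13.3 kcal/mol; for a similar step of a class not counted here: take 15.1 kcal/mol off its electronic reaction energy; margin 2.0 kcal/mol. The margin is too narrow for some kinds of splitting, though, which take off about 18 kcal/mol. Among 274 counted steps of this class the median correction is -16.5 kcal/mol; -17.2 kcal/mol to -15.7 kcal/mol holds four in five; this step lies under that range. Knowing the class sharpens the estimate: take 16.5 kcal/mol off the electronic reaction energy of a further step to reach the one in free energy, margin 0.8 kcal/mol, as far as that range reaches from the median; it is the correction's spread that the margin measures: how accurate the reaction energy is at this level is another matter. The coarser rule, worked on this step, gives 12.8 kcal/mol where the calculation has 10.4 kcal/mol: 2.4 kcal/mol apart, outside the coarser rule's margin of 2.0 kcal/mol. By the class's median, 27.9 kcal/mol less 16.5 kcal/mol, the estimate for this step is 11.4 kcal/mol: a gap of 1.0 kcal/mol to the computed 10.4 kcal/mol, outside the class's margin of 0.8 kcal/mol; the nearer estimate is the class's.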